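Bonds to make and break in `FC(F)(F)c1ccc([N:3]=[N+:6]=[N-:7])cc1.C[Se][CH:4]=[CH2:9]>>C[Se][C@H:4]1[N:7]=[N:6][N:3](c2ccc(C(F)(F)F)cc2)[CH2:9]1`: N3-C9 and N7-C4 form. As drawn, from left to right, this step is a 1,3-dipolar cycloaddition of an azide to an alkene. The left side has two molecules. One is an aryl azide, a benzene ring with the azide group and the trifluoromethyl group para to each other. Its azide chain runs N3, N6, N7, with N3 on the ring carbon, a formal plus charge on N6 and a formal minus charge on N7. The other molecule is methyl vinyl selenide, a selenium atom carrying a methyl group and a vinyl group. In the vinyl group, C4 is the carbon on selenium and has one hydrogen, while C9 is the methylene end. The two new bonds join the ends of the azide chain to the ends of the vinyl group: N3, the nitrogen with the aryl group, bonds to the methylene end C9, and N7, the terminal nitrogen with no substituent, bonds to the selenium-bearing C4. C9-C4 drops to a single bond, and N3-N6 drops to a single bond. The right side is one molecule, a triazoline, with a five-membered ring of N3, N6, N7, C4 and C9. It carries no formal charges, and the ring has a double bond between N6 and N7. N3 keeps the aryl group and now has three single bonds. C9 is a ring methylene. C4 carries the methylselanyl group and one hydrogen, and it is a stereocentre drawn with one configuration.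

Electronic energies in the gas phase are used throughout; one set of geometries, optimised at B3LYP-D3(BJ)/def2-SVP, serves both levels; a reaction energy is the difference between the separate, relaxed molecules of the two sides. This step's reaction energy is -21.9 kcal/mol at B3LYP/def2-SVP and -28.3 kcal/mol at B3LYP-D3(BJ)/def2-SVP; that is a shift of -6.4 kcal/mol. In this class, with 636 steps counted, the median shift is -7.5 kcal/mol, with eight of ten between -9.2 kcal/mol and -6.0 kcal/mol; this step is among those counted and lies inside that span. Given a further step of the class, its reaction energy at B3LYP/def2-SVP less 7.5 kcal/mol stands for the one at B3LYP-D3(BJ)/def2-SVP, allowing 1.7 kcal/mol (how far the span above reaches from its median); the margin is on the shift between the two levels alone, not on how accurate either level is. This step by the rule: -21.9 kcal/mol less 7.5 kcal/mol comes to -29.4 kcal/mol; the calculation at B3LYP-D3(BJ)/def2-SVP has -28.3 kcal/mol, 1.1 kcal/mol away, inside the margin.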